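Faced with `c1ccc([NH2+:8][BH3-:7])cc1.C[C:3](C(F)(F)F)=[O:1]>>c1ccc([NH:8][BH2:7])cc1.C[C@H:3](C(F)(F)F)[OH:1]`, the forecaster reasoned that a hydride should pass from boron to the carbonyl carbon while a proton should pass from nitrogen to the carbonyl oxygen.

As drawn, from left to right, this step is a transfer of two hydrogens from an amine borane to a carbonyl group.

Which atoms are involved, and which bonds does the drawing change? Partner A is `[BH3-:7][NH2+:8]c1ccccc1`, which bears H7, H8, B7 and N8, and partner B is `C[C:3](=[O:1])C(F)(F)F`, which bears O1 and C3. In partner A the nitrogen carries the phenyl ring, the boron and two hydrogens, one of them H8, and the boron carries three hydrogens, one of them H7. The nitrogen bears a formal plus charge and the boron a formal minus charge. In partner B, C3 carries a methyl group and the trifluoromethyl group and is double-bonded to O1. Two bonds break, H8-N8 and B7-H7, and two form, H8-O1 and H7-C3. C3-O1 drops to a single bond.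

How high should the barrier be? The forecaster argued that the trifluoromethyl group beside C3 should make that carbon strongly electrophilic. It reasoned that the same group should also stabilise the alkoxide character developing on O1. Hydride delivery to C3 should then be easier than for an ordinary ketone. The forecaster reasoned that the phenyl ring should withdraw density from the nitrogen. That would make H8 more acidic and the boron-bound hydrogens slightly less hydridic. The forecaster judged that the activated ketone would outweigh this, and it expected a barrier below that of a simple dialkyl ketone with an alkylamine borane.

What should the saddle point look like? The forecaster expected the two hydrogen transfers to be uneven, with H7 leading and H8 lagging. It pictured B7-H7 as stretched and still unbroken. H8 should still sit close to N8, and H8-O1 should still be long. The forecaster reasoned that a downhill step with heavy reorganisation of two bonds should have a central transition state.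

What does the calculation give for the energy of the step? Energies are given in electronic energy at ωB97M-V/def2-TZVP//B3LYP-D3(BJ)/def2-SVP in the gas phase, unless something else is named, and a barrier is counted from the separated molecules. From one side of the drawing to the other there is a reaction energy in electronic energy between the separate, relaxed molecules of the two sides at ωB97M-V/def2-TZVP//B3LYP-D3(BJ)/def2-SVP in the gas phase that comes to -31.1 kcal/mol. The climb to the saddle point comes with two figures. The first is a barrier in electronic energy above the complex of the two partners at ωB97M-V/def2-TZVP//B3LYP-D3(BJ)/def2-SVP in the gas phase that comes to 10.7 kcal/mol. The second is a barrier in electronic energy above the separated molecules at ωB97M-V/def2-TZVP//B3LYP-D3(BJ)/def2-SVP in the gas phase that comes to 0.4 kcal/mol. The blind forecast of 20.0 kcal/mol for the barrier in electronic energy above the separated molecules at ωB97M-V/def2-TZVP//B3LYP-D3(BJ)/def2-SVP in the gas phase came out 19.6 kcal/mol too high.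

What does it cost to bring the two molecules into the shape of the saddle point? The electronic distortion energy of partner A at B3LYP-D3(BJ)/def2-SVP in the gas phase, 14.7 kcal/mol, and that of partner B, 13.8 kcal/mol, are about the same. Set against these two costs stands an electronic interaction energy of -35.9 kcal/mol between the two distorted partners at the transition state at B3LYP-D3(BJ)/def2-SVP in the gas phase.

What are the lengths of the changing bonds? The optimised structure has a single imaginary frequency of 505i cm-1. Of the stretching of the four forming and breaking bonds in the imaginary mode, H7-C3 makes up 58%. The boron side has B7-H7 measuring 1.23 Å at the reactant end of the path, and the saddle point has B7-H7 measuring 1.35 Å at the transition state. The forecast of 1.38 Å for B7-H7 came out 0.03 Å too long, which counts as a hit. The oxygen side of the transfer comes to H8-O1 measuring 0.97 Å at the product end of the path. Back at the saddle point stands H8-O1 measuring 1.46 Å at the transition state. The forecast of 1.55 Å for H8-O1 came out 0.09 Å too long, which counts as a hit. For the nitrogen side the calculation has H8-N8 measuring 1.03 Å at the reactant end of the path and H8-N8 measuring 1.10 Å at the transition state. The carbon side has H7-C3 measuring 1.43 Å and H7-C3 measuring 1.11 Å at the product end of the path.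

What does the bonding look like at the saddle point? Bond orders are Wiberg bond orders in the IAO basis and charges are IAO charges, at B3LYP-D3(BJ)/def2-SVP. On the forming side, the bond order of H7-C3 at the transition state, 0.37, is larger than that of H8-O1, 0.22. On the breaking side, the bond order of B7-H7 at the transition state, 0.55, is smaller than that of H8-N8, 0.66. Between the heavy atoms the saddle point has C3-O1 with a bond order of 1.42 at the transition state and B7-N8 with a bond order of 0.86.

Where does the charge stand? In the calculation, partner A has given up 0.28 e of charge at the transition state, and partner B has taken up 0.28 e of charge at the transition state. O1 carries -0.39 e on O1 at the reactant end of the path and then -0.53 e on O1 at the transition state.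

Where on the path does the saddle point lie? For the bonds at H7, H7-C3 has made 41% of its change in bond order, and B7-H7 has made 44% of its change in bond order. For the bonds at H8, H8-O1 has made 23% of its change in bond order, and H8-N8 has made 22% of its change in bond order. Along the path H8-O1 and H8-N8 change together. Along the path the bonds change in one stage. On average the four forming and breaking bonds stand at 32% of their change in bond order at the transition state. The blind forecast that the transition state would be central does not hold: the saddle point is early.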